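`C/[CH:1]=[N+:9](/C)[O-:8].N#C[C:7]#[C:6]C#N>>C[C@H:1]1[N:9](C)[O:8][C:6](C#N)=[C:7]1C#N`

`CC(=O)/[CH:1]=[N+:9](/C)[O-:8].N#C[C:7]#[C:6]C#N>>CC(=O)[C@@H:1]1[N:9](C)[O:8][C:6](C#N)=[C:7]1C#N`

The two reactions shown share their class: either one, taken from left to right as drawn, is a 1,3-dipolar cycloaddition of a nitrone to an alkyne.

Shared by the methyl member and the acetyl member: the alkyne on the left-hand side, a C7-C6 triple bond with one cyano group on each of its two carbons, and the nitrone core it meets, with C1 double-bonded to N9, and N9 carrying its own methyl group and O8, formal plus on N9 and formal minus on O8. Each left-hand side is these two separate molecules. Each right-hand side is one molecule, a five-membered ring running C1, N9, O8, C6, C7. The bond changes are the same for both members. Two bonds form: C1-C7 and O8-C6. C1-N9 drops to a single bond. C7-C6 is triple on the left and double on the right. The formal charges on N9 and O8 are gone on the right.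

The changed group sits on C1: a methyl group in the methyl member, an acetyl group in the acetyl member, attached through its carbonyl carbon. C1 is one of the atoms whose bonds change, and the group stands directly on it on both sides: on the double-bonded carbon of the nitrone at the left, on the ring carbon joined to N9 and C7 at the right. The acetyl member's carbonyl oxygen stands two bonds from C1.

Reactants and products keep the structures optimised at B3LYP-D3(BJ)/def2-SVP, where their harmonic frequencies are computed as well; a difference of 1.0 kcal/mol or less is too close to call; above that, the lower reaction energy is the more negative or less positive one; a reaction energy is, for both members, the difference between the separate, relaxed molecules of the two sides, left-hand side subtracted from right-hand side; neither the level nor the medium changes: each number is a reaction energy at B3LYP-D3(BJ)/def2-SVP in the gas phase; free energy is meant at 298.15 K, with each molecule as an ideal gas at 1 atm; both reactions join two molecules into one; the entropy lost with the free motion of two molecules enters only the free energy, with a plus sign.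

The methyl member has a reaction energy of -47.4 kcal/mol in electronic energy, the acetyl member one of -42.5 kcal/mol, so that the methyl member lies 4.9 kcal/mol lower.

The reaction energies in free energy are -32.3 kcal/mol (the methyl member) and -29.0 kcal/mol (the acetyl member): the methyl member is lower in reaction energy by 3.3 kcal/mol.

On paper, the acetyl member's reaction forwards and the methyl member's backwards add up to an exchange, whose energy is the acetyl member's reaction energy less the methyl member's.

From electronic energy to free energy, +15.1 kcal/mol is the shift of the methyl member's reaction energy and +13.5 kcal/mol that of the acetyl member's: the difference goes from +4.9 kcal/mol to +3.3 kcal/mol, a change of 1.6 kcal/mol.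

For 299 pairs from 305 reactions of the class, the median sizes are 16.8 kcal/mol for the shift of a reaction energy and 0.5 kcal/mol for the change of a difference; in eight pairs out of ten the change stays at 1.1 kcal/mol or less; ranking is possible in electronic energy for 191 pairs: in free energy the ranking comes out the same in 175, opposite in none, too close to call in 16; this pair was itself counted.

If the pair is a new one of this class, no correction is applied: the difference in electronic energy is taken over in free energy, and eight times out of ten that misses by 1.1 kcal/mol or less; of the 191 ranked pairs the ranking survives in 175; single reaction energies are shifted at least twice as much, 16.8 kcal/mol against 0.5 kcal/mol in the median; agreement between the two settings is counted; the accuracy of the harmonic treatment is a separate matter.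

The rule, applied to this pair, misses by 1.6 kcal/mol, outside the 1.1 kcal/mol allowed; the methyl member stays the lower member, in electronic energy and in free energy.

How often such an estimate holds was counted on some computed cases of the class; for further cases it may hold less often.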